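`CS/[CH:1]=[CH:3]/[CH:9]=[CH2:5].CCOC(=O)C[CH:8]=[O:2]`

We begin by drawing the ring of six atoms in which the bonds change: C1, C3, C9, C5, C8 and O2, with the transition state marked exo. Now we write out the whole reaction on the board: `CS/[CH:1]=[CH:3]/[CH:9]=[CH2:5].CCOC(=O)C[CH:8]=[O:2]>>CCOC(=O)C[C@@H:8]1[CH2:5][CH:9]=[CH:3][C@@H:1](SC)[O:2]1`. As drawn, from left to right, this step is a hetero-Diels-Alder reaction of a diene with a heterodienophile. On the left, C5 is the methylene end of the chain and C1 carries the methylthio group. In the partner, C8 and O2 are the aldehyde carbon and its oxygen, and a side chain ending in the ethyl ester hangs on C8. Two bonds form, C5-C8 and C1-O2, so a six-membered ring closes. C9-C3 rises to a double bond. C5-C9, C3-C1 and C8-O2 each drop to a single bond.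

How high is the saddle point on the way to that ring? And what happens to that height as we change the kind of energy we quote? Let us fix our convention: the setting, unless another is named: electronic energy, ωB97M-V/def2-TZVP//B3LYP-D3(BJ)/def2-SVP, the gas phase, with a barrier measured from the separated molecules. We start from the bare electronic energy, where the saddle point stands at a 17.8 kcal/mol barrier at ωB97M-V/def2-TZVP//B3LYP-D3(BJ)/def2-SVP in the gas phase, in electronic energy, above the separated molecules. We put in the zero-point energy and arrive at a 20.6 kcal/mol barrier at ωB97M-V/def2-TZVP//B3LYP-D3(BJ)/def2-SVP in the gas phase, in electronic energy with zero-point energy, above the separated molecules. Written as a shift, at B3LYP-D3(BJ)/def2-SVP in the gas phase, electronic energy with zero-point energy in place of electronic energy raises the barrier, counted from the separated molecules, by 2.8 kcal/mol.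

The enthalpy of activation is the enthalpy of the saddle point minus the enthalpy of the separated molecules, each being the electronic energy plus zero-point and thermal terms at constant pressure. For our step we write down a 19.2 kcal/mol barrier at ωB97M-V/def2-TZVP//B3LYP-D3(BJ)/def2-SVP in the gas phase, in enthalpy, above the separated molecules. As a shift, at B3LYP-D3(BJ)/def2-SVP in the gas phase, enthalpy in place of electronic energy raises the barrier, counted from the separated molecules, by 1.4 kcal/mol.

Free energy is our next line on the board, and there we find a 35.5 kcal/mol barrier at ωB97M-V/def2-TZVP//B3LYP-D3(BJ)/def2-SVP in the gas phase, in free energy (harmonic, 1 atm), above the separated molecules. As a shift, at B3LYP-D3(BJ)/def2-SVP in the gas phase, free energy (harmonic, 1 atm) in place of electronic energy raises the barrier, counted from the separated molecules, by 17.7 kcal/mol. We treat the low modes differently and reach a 35.9 kcal/mol barrier at ωB97M-V/def2-TZVP//B3LYP-D3(BJ)/def2-SVP in the gas phase, in free energy (low modes after Grimme, 1 atm), above the separated molecules. A change of standard state gives a 33.6 kcal/mol barrier at ωB97M-V/def2-TZVP//B3LYP-D3(BJ)/def2-SVP in the gas phase, in free energy (harmonic, 1 M), above the separated molecules. With both changes in place, we have a 34.0 kcal/mol barrier at ωB97M-V/def2-TZVP//B3LYP-D3(BJ)/def2-SVP in the gas phase, in free energy (low modes after Grimme, 1 M), above the separated molecules.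

Where does the step lead? We note a -13.5 kcal/mol reaction energy at B3LYP-D3(BJ)/def2-SVP in the gas phase, in electronic energy, between the minima at the two ends of the path. The path closes with a -17.5 kcal/mol reaction energy at ωB97M-V/def2-TZVP//B3LYP-D3(BJ)/def2-SVP in the gas phase, in electronic energy, between the minima at the two ends of the path.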